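The forecaster's first thought on seeing the structures is that methane should leave in a single four-centre event. Let us put the reactant on the board, `CC(O)/N=[C:4](\[OH:8])[CH3:3]`, next to the two products, `CC(O)N=[C:4]=[O:8]` and `[CH4:3]`. What must change can be read off the drawing. H8 sits on O8 in the reactant and on C3 in methane, so O8-H8 breaks and C3-H8 forms. The methyl carbon C3 is bonded to C4 in the reactant and is not bonded to it in the products, so C3-C4 breaks. The four reacting atoms, C3, C4, O8 and H8, make up a ring of four at the saddle point.

Now the reasoning that goes with that thought. The forecaster reasoned that a hydrogen held between an oxygen and a carbon that are both attached to C4 would have poor overlap. It thought the angles in such a ring would lie a long distance from linear. The forecaster judged the methyl carbon to be a reluctant acceptor of a proton, and it judged the hydroxyl hydrogen to be only weakly acidic. In the forecaster's view the hydroxyalkyl group on nitrogen would be a spectator. From all this the forecaster expected a costly step, with a barrier of the kind it associated with thermal extrusions of methane. On the look of the saddle point, the forecaster argued that the carbon-carbon bond would be the hardest thing to break. It therefore expected a late transition state, with that bond largely severed and H8 close to C3. The forecaster expected the oxygen-hydrogen bond to be clearly stretched, and it guessed that this bond would remain the shorter of the two contacts to H8.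

We turn to the geometry at the saddle point. For the three bonds that form or break the calculation gives 1.34 Å for C3-H8 and 1.34 Å for O8-H8 and 1.88 Å for C3-C4 at the transition state. To ask how much of each bond is there we need a yardstick: the bond orders are of Wiberg's kind, in the IAO basis and the charges are IAO charges, at B3LYP-D3(BJ)/def2-SVP on the data set's geometries. With it the calculation gives a C3-H8 bond order of 0.34 at the transition state and an O8-H8 bond order of 0.26. For the bond to the departing methyl group it gives a C3-C4 bond order of 0.50, and for the bond from C4 to oxygen a C4-O8 bond order of 1.31. On the two bonds to the hydrogen: at the transition state, C3-H8 is less advanced than O8-H8. Averaged over the ring, the three forming and breaking bonds have made 51% of their change in bond order on average at the transition state. The charges the calculation puts on the ends of the hydrogen transfer are 0.37 e on H8 and -0.57 e on C3.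

Then we come to the energies, and we fix the convention: barriers are counted from the reactant as the data set optimised it on its own; unless something else is named they are given in electronic energy, in the gas phase, at B3LYP-D3/TZVP. Bond orders and charges are ours, at B3LYP-D3(BJ)/def2-SVP on the geometries of the RGD1 data set; the energies are that set's own, at B3LYP-D3/TZVP; the set assigned the saddle point to this reaction with a trained classifier, and it reports no path followed from it at a DFT level. For the forward step the calculation gives a barrier of 75.0 kcal/mol in electronic energy at B3LYP-D3/TZVP in the gas phase (above the reactant as the data set optimised it on its own). Between the two sides it gives a -7.5 kcal/mol reaction energy in electronic energy at B3LYP-D3/TZVP in the gas phase (between the molecules of the two sides, each as the data set optimised it on its own). For putting methane back onto the isocyanate carbon C4 it gives an 82.5 kcal/mol reverse barrier in electronic energy at B3LYP-D3/TZVP in the gas phase (above the separate products, each as the data set optimised it on its own).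

That leaves us the verdicts, item by item. On the height of the barrier: the blind forecast of 74.0 kcal/mol for the barrier in electronic energy at B3LYP-D3/TZVP in the gas phase (above the reactant as the data set optimised it on its own) lies 1.0 kcal/mol under the calculated value and counts as a hit. On the character of the saddle point: the blind forecast that the transition state would be late does not hold: this is a central transition state. On the forming bond: the blind forecast of 1.38 Å for C3-H8 at the transition state is 0.04 Å longer than the calculated value and counts as a hit. On the breaking bond to oxygen: the forecast of 1.32 Å for O8-H8 is 0.02 Å shorter than the calculated value and counts as a hit.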